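The bonds to be made and broken are read from the labels of `C=CC[N+:2](=[CH2:5])[O-:1].C[C:4]#[C:7]C>>C=CC[N:2]1[CH2:5][C:4](C)=[C:7](C)[O:1]1`. The step drawn here, read from left to right, is a 1,3-dipolar cycloaddition of a nitrone to an alkyne. C5-C4 and O1-C7 are the two new bonds, and no bond is marked as lost outright. C5-N2 drops to a single bond, while C4-C7, a triple bond in the alkyne, ends as the double bond of the product. The nitrone carries a positive formal charge on N2 and a negative formal charge on O1. N2 also bears an allyl group, and C5 is a methylene end with two hydrogens. The alkyne is symmetric as drawn, with one methyl group on C4 and one on C7. The methylene carbon C5 bonds to C4, and the charged oxygen O1 bonds to C7. The product carries neither formal charge and contains a five-membered ring whose members are N2, C5, C4, C7 and O1. The zero of every barrier is the separated molecules; all barriers rest on electronic energies from B3LYP-D3(BJ)/def2-SVP; every structure stays as optimised in the gas phase; a solvent model changes the energy alone. This step's barrier stands at 10.1 kcal/mol in the gas phase and at 12.1 kcal/mol in a conductor-like polarizable continuum model of toluene, a shift of +2.0 kcal/mol with the change of medium. Among the steps counted for the class, 474 in all, this change of medium moves the barrier by +2.1 kcal/mol in the median; +1.3 kcal/mol to +2.7 kcal/mol covers eight of ten steps; this step, itself counted, lies within that span. With a further step of the class in view, add 2.1 kcal/mol to the value in the gas phase, and the result estimates that step's barrier in the conductor-like model of toluene; the margin on that is 0.8 kcal/mol, the farthest that the span runs from its median; no error of a continuum model is in that margin, only the spread of the shift. Taking this step as the case, 10.1 kcal/mol plus 2.1 kcal/mol is 12.2 kcal/mol; the calculation in the conductor-like model of toluene gives 12.1 kcal/mol, a distance of 0.1 kcal/mol, inside the margin; with nothing added the gap would be 2.0 kcal/mol.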